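I start with what is drawn. Partner A is `[CH2:9]=[CH:7][C:5](=[CH2:1])Br`, which bears C1, C5, C7 and C9, and partner B is `[CH2:3]=[CH:4][N+](=O)[O-]`, which bears C3 and C4. The bromine sits on C5, an inner carbon of the four-carbon chain. C1 is the methylene end next to it. C9 is the other methylene end, attached to C7, which carries only hydrogen. In the other molecule the nitro group sits on C4, and C3 is a bare methylene end.

Now the bonds. The product is a six-membered ring. To close it, C9-C4 forms and C1-C3 forms. In the drawing C9-C7, C5-C1 and C4-C3 each drop to a single bond, and C7-C5 rises to a double bond. So the bromine ends up on the ring's double bond, and the nitro-bearing carbon becomes a stereocentre.

The two ends are not alike. One new bond joins the carbon beside bromine to the plain methylene. The other joins the remote methylene to the nitro-bearing carbon. How far apart are these pairs at the saddle point? Are the two gaps equal?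

The reacting atoms form a ring of six, in the endo arrangement. In the optimised structure C1-C3 at the transition state, 2.12 Å, is shorter than C9-C4, 2.46 Å.

Lengths are one gauge. Bond orders are another, and here the charges are IAO charges and the bond orders are of Wiberg's kind, in the IAO basis, at B3LYP-D3(BJ)/def2-SVP. By that gauge, at the transition state, C1-C3 is further along than C9-C4. I put figures to each: C1-C3 has made 42% of its change in bond order at the transition state, while C9-C4 has made 24% of its change in bond order.

Where does this point lie between the two sides? The transition state is early. Is there any stop along the way? The path runs in one stage.

Do electrons move between the molecules? By the computed charges, partner A has given up 0.14 e of charge at the transition state.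

Now the height. For what comes next, energies are given in electronic energy at ωB97M-V/def2-TZVP//B3LYP-D3(BJ)/def2-SVP in the gas phase, unless something else is named, and a barrier is counted from the separated molecules. The calculation gives a barrier in electronic energy above the separated molecules at ωB97M-V/def2-TZVP//B3LYP-D3(BJ)/def2-SVP in the gas phase that comes to 15.4 kcal/mol.

And where does the step end? The ring closure comes with a reaction energy of -51.7 kcal/mol in electronic energy between the separate, relaxed molecules of the two sides at ωB97M-V/def2-TZVP//B3LYP-D3(BJ)/def2-SVP in the gas phase.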